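Which bonds have to be made and broken in `COC(=O)C[NH2+:3][BH3-:4].C/[CH:5]=[N:6]/C>>COC(=O)C[NH:3][BH2:4].C[CH2:5][NH:6]C`, and what barrier goes with them?

The step drawn here, read from left to right, is a transfer of two hydrogens from an amine borane to an imine.

H3-N6 and H4-C5 are the two bonds that form, and H3-N3 and B4-H4 are the two that break. The amine borane `COC(=O)C[NH2+:3][BH3-:4]` carries a formal positive charge on N3 and a formal negative charge on B4. N3 holds H3, another hydrogen and a methylene group that bears the methyl ester group; B4 holds H4 and two further hydrogens. The imine `C/[CH:5]=[N:6]/C` has C5 doubly bonded to N6, with a methyl group and one hydrogen on C5 and a methyl group on N6. H3 passes from N3 to N6, H4 passes from B4 to C5, and C5-N6 drops to a single bond. In `COC(=O)C[NH:3][BH2:4]`, N3 has one hydrogen left, B4 has two, and neither atom bears a formal charge. In the amine `C[CH2:5][NH:6]C`, N6 carries the former H3 and C5 carries the former H4.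

Nothing was optimised in a solvent model: the gas-phase geometries are kept, and the energy in such a model is computed on them as they are; each barrier stands above the separated molecules; the level is B3LYP-D3(BJ)/def2-SVP throughout, and the kind of energy is electronic. For this step the calculation gives a barrier of 6.3 kcal/mol in the gas phase and of 13.8 kcal/mol in a conductor-like polarizable continuum model of acetonitrile: the change of medium shifts the barrier by +7.5 kcal/mol. In the class as counted, 117 steps, the median shift of the barrier is +9.4 kcal/mol; eight of ten lie between +6.9 kcal/mol and +11.1 kcal/mol; this step is one of the counted; it lies within that span. When a further step of the class is taken up, the class's rule gives that step's barrier in the conductor-like model of acetonitrile as the one in the gas phase plus 9.4 kcal/mol, plus or minus 2.5 kcal/mol, the span's greatest distance from the median; what the margin covers is the shift's spread among the counted steps, not a model's error. For the step at hand, 6.3 kcal/mol plus 9.4 kcal/mol gives 15.7 kcal/mol, beside 13.8 kcal/mol computed in the conductor-like model of acetonitrile, a distance of 1.9 kcal/mol, inside the margin; without the 9.4 kcal/mol of the rule the gap is 7.5 kcal/mol. This step's gas-phase barrier is better taken from ωB97M-V/def2-TZVP, which on the same geometries gives 14.3 kcal/mol.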